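What separates the opening of the ring `Brc1ccc([C@H]2CC=N2)cc1` to the imine `C=C/N=C/c1ccc(Br)cc1` from its opening to the imine `C=C/N=C\c1ccc(Br)cc1`?

Both paths start from the same ring skeleton and change the same bonds. What differs is the imine that comes out: the E-imine on one path, the Z-imine on the other. With labels, the two paths are drawn as `Brc1ccc([C@H:9]2[CH2:2][CH:3]=[N:8]2)cc1>>Brc1ccc(/[CH:9]=[N:8]/[CH:3]=[CH2:2])cc1` and `Brc1ccc([C@@H:9]2[CH2:2][CH:3]=[N:8]2)cc1>>Brc1ccc(/[CH:9]=[N:8]\[CH:3]=[CH2:2])cc1`, and the two drawings carry opposite marks of handedness at C9. The two reactants as drawn are mirror images, but the hand is arbitrary: either enantiomer can take either path.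

The ring has four atoms, three carbons and one nitrogen. Read atom by atom, C9 bears the bromophenyl group and one hydrogen and is joined to C2 and N8. C2 is a methylene joined to C3, and C3 carries a double bond to N8.

On both paths C2-C9 breaks. C2-C3 rises to a double bond, N8-C9 rises to a double bond, and C3-N8 drops to a single bond. No new link appears between atoms that were apart: C2, C3, N8 and C9 stay connected in that order, now as an open chain with a methylene end at C2 and the bromophenyl group at C9. Counting the drawn bonds, the ring holds one double bond and the chain holds two. No hydrogen moves, and none of the bonds of the bromophenyl group changes. Across N8-C9, C3 and the bromophenyl group stand on opposite sides in the E-imine and on the same side in the Z-imine.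

Three things are open. How far along is each path at its transition state? How high is each barrier? And what sets the two transition states apart in the bond that breaks?

Progress along a path is judged from the bonds that change, and by bond order is meant the Wiberg bond order in the IAO basis, at B3LYP-D3(BJ)/def2-SVP. The transition state is central in both paths.

Barriers come next, and energies are given in electronic energy at ωB97M-V/def2-TZVP//B3LYP-D3(BJ)/def2-SVP in the gas phase, unless something else is named, and a barrier is counted from the reactant at its lowest located minimum. In the calculation, going from the E-imine path to the Z-imine path raises the barrier in electronic energy above the reactant at its lowest located minimum at ωB97M-V/def2-TZVP//B3LYP-D3(BJ)/def2-SVP in the gas phase by 9.3 kcal/mol, from 29.9 kcal/mol to 39.2 kcal/mol. On these figures, the E-imine path is favoured over the Z-imine path, of the paths computed. For the method of the geometries, the barrier in electronic energy above the reactant at its lowest located minimum at B3LYP-D3(BJ)/def2-SVP in the gas phase on the E-imine path, 25.8 kcal/mol, is lower than that on the Z-imine path, 34.5 kcal/mol.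

Both openings end in an open chain, and the end points can now be set beside each other. As for these end points, the reaction energy in electronic energy between the separate, relaxed molecules of the two sides at ωB97M-V/def2-TZVP//B3LYP-D3(BJ)/def2-SVP in the gas phase on the E-imine path, -9.1 kcal/mol, is lower than that on the Z-imine path, -2.9 kcal/mol.

That leaves the transition states themselves, and the one bond that breaks on both paths. At the two optimised saddle points, C2-C9 at the E-imine transition state, 2.09 Å, is shorter than that bond at the Z-imine transition state, 2.16 Å.

Does the C2-C9 distance at the transition state go along with the barrier?

In this pair the lower barrier in electronic energy above the reactant at its lowest located minimum at ωB97M-V/def2-TZVP//B3LYP-D3(BJ)/def2-SVP in the gas phase goes with the shorter C2-C9 distance at the transition state.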